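`Clc1cccc([C@H:7]2[CH:2]=[CH:5][CH2:8]2)c1>>Clc1cccc(/[CH:7]=[CH:2]/[CH:5]=[CH2:8])c1`

`c1ccc(C[C@H:7]2[CH:2]=[CH:5][CH2:8]2)cc1>>c1ccc(C/[CH:7]=[CH:2]/[CH:5]=[CH2:8])cc1`

As drawn, from left to right, either reaction is an electrocyclic ring opening of a cyclobutene.

One swap separates the two structures: the group on C7 is the 3-chlorophenyl ring in the 3-chlorophenyl member and a benzyl group in the benzyl member. The rest of the drawing is shared. Each reactant is a cyclobutene, a four-membered carbon ring running C7, C2, C5, C8, with the ring double bond between C2 and C5 and a methylene at C8. C7 is a stereocentre carrying one hydrogen and the group. The bond changes are the same for both members. C7-C8 breaks, which opens the ring. C2-C5 drops to a single bond. C7-C2 rises to a double bond, and C5-C8 rises to a double bond. Now the position of the group: it sits directly on C7, one end of C7-C8. In the 3-chlorophenyl member a carbon of the benzene ring is bonded straight to C7, and the chlorine stands meta to that carbon. In the benzyl member a methylene carbon is bonded to C7, and an unsubstituted phenyl ring hangs on that methylene. The products are open-chain dienes with a methylene end at C8. The double bond C7-C2 is drawn trans, with the group on C7 opposite C5.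

Either member's barrier starts from the reactant at its lowest located minimum; all barriers here are electronic energies in the gas phase; both levels use one set of geometries, optimised at B3LYP-D3(BJ)/def2-SVP; gaps of 1.0 kcal/mol or less are left uncalled.

For the 3-chlorophenyl member the barrier at B3LYP/def2-SVP is 27.5 kcal/mol, for the benzyl member it is 34.4 kcal/mol; between the two lies a gap of 6.9 kcal/mol, the 3-chlorophenyl member being the lower.

The 3-chlorophenyl member's barrier stands at 27.6 kcal/mol and the benzyl member's at 33.4 kcal/mol at B3LYP-D3(BJ)/def2-SVP, a gap of 5.8 kcal/mol with the 3-chlorophenyl member as the lower.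

With the change of level the 3-chlorophenyl member's barrier moves by +0.1 kcal/mol and the benzyl member's by -1.0 kcal/mol: the gap (the benzyl member's barrier less the 3-chlorophenyl member's) goes from +6.9 kcal/mol to +5.8 kcal/mol and so moves by 1.1 kcal/mol.

Across 177 counted pairs of 120 reactions in this class, the median size of a barrier's move is 0.7 kcal/mol, that of a gap's move 0.1 kcal/mol; 0.8 kcal/mol or less is the move of eight gaps in ten; the order that is called at B3LYP/def2-SVP, in 113 pairs, stands at B3LYP-D3(BJ)/def2-SVP in 107, is turned round in none and is too close to call in 6; this pair is among those counted.

If a further pair of this class is in question, the gap at B3LYP-D3(BJ)/def2-SVP is estimated as the gap at B3LYP/def2-SVP, plus or minus 0.8 kcal/mol in eight cases of ten; the barriers themselves move at least twice as far: 0.7 kcal/mol in the median against 0.1 kcal/mol; these numbers leave aside how near either level comes to the truth.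

This pair's gap moves by 1.1 kcal/mol, beyond the allowance of 0.8 kcal/mol; the pair's order holds: the 3-chlorophenyl member has the lower barrier at B3LYP/def2-SVP and at B3LYP-D3(BJ)/def2-SVP.

How often such an estimate holds was counted on some computed cases of the class; for further cases it may hold less often.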